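Take `C[O:4][CH2:6][C:1](C)=[N+:2]=[N-:8]>>C[O:4]/[N:8]=[N:2]\[C:1](C)=[CH2:6]` and name the bonds that have to be made and broken: O4-N8 forms, and C6-O4 breaks. The methoxy oxygen O4 leaves the methylene carbon C6 and ends up on the terminal nitrogen N8. In the reactant, the chain C1, N2, N8 carries a formal plus on N2 and a formal minus on N8; in the product, neither nitrogen bears a charge. The methyl group on C1 stays in its place, and so does the methyl group on O4.

What else has to change in the drawing? C1-C6 rises to a double bond, and C1-N2 drops to a single bond. Now follow the atoms O4, C6, C1, N2 and N8: at the saddle point these reacting atoms form a ring of five atoms.

Where was that saddle point found? It and the minima on both sides were optimised at B3LYP-D3(BJ)/def2-SVP, and every other level here is a single point on those same structures. A barrier for this step is therefore a barrier at some named level. Two questions stand open. How high is the barrier at each level, and what is the reaction energy? And how far do the numbers differ from level to level?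

Energies are given in electronic energy at B3LYP-D3(BJ)/def2-SVP in the gas phase, unless something else is named, and a barrier is counted from the minimum at the reactant end of the path. The optimised structures give a barrier in electronic energy above the minimum at the reactant end of the path at B3LYP-D3(BJ)/def2-SVP in the gas phase that comes to 54.2 kcal/mol. For the same step, the calculation finds a reaction energy of 20.3 kcal/mol in electronic energy between the minima at the two ends of the path at B3LYP-D3(BJ)/def2-SVP in the gas phase.

What does M06-2X/def2-TZVP give on those structures? The saddle point now carries a barrier in electronic energy above the minimum at the reactant end of the path at M06-2X/def2-TZVP//B3LYP-D3(BJ)/def2-SVP in the gas phase that comes to 64.9 kcal/mol. The step comes with a reaction energy of 20.7 kcal/mol in electronic energy between the minima at the two ends of the path at M06-2X/def2-TZVP//B3LYP-D3(BJ)/def2-SVP in the gas phase. And the shift? Going from B3LYP-D3(BJ)/def2-SVP to M06-2X/def2-TZVP//B3LYP-D3(BJ)/def2-SVP, in electronic energy in the gas phase, raises the barrier, counted from the minimum at the reactant end of the path, by 10.7 kcal/mol.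

Now take ωB97M-V/def2-TZVP, again on the same structures. Here the saddle point carries a barrier in electronic energy above the minimum at the reactant end of the path at ωB97M-V/def2-TZVP//B3LYP-D3(BJ)/def2-SVP in the gas phase that comes to 58.9 kcal/mol. The step has a reaction energy of 16.9 kcal/mol in electronic energy between the minima at the two ends of the path at ωB97M-V/def2-TZVP//B3LYP-D3(BJ)/def2-SVP in the gas phase. What is the shift this time? Going from B3LYP-D3(BJ)/def2-SVP to ωB97M-V/def2-TZVP//B3LYP-D3(BJ)/def2-SVP, in electronic energy in the gas phase, raises the barrier, counted from the minimum at the reactant end of the path, by 4.7 kcal/mol.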